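Let us put the step on the board: `[H]/N=[CH:8]\[O:6][CH:5](N)[C:4](C)(C)C>>[H]/N=[CH:8]/[C:4](C)(C)C.N[CH:5]=[O:6]`.

The forecaster thought of a four-center rearrangement on seeing these structures. We read the drawing alongside that thought. On the left, C8 is the imine carbon, and it is joined through O6 to C5. C5 carries the amino group and the tert-butyl carbon C4. On the right, C4 is bonded to C8 in the new imine, and C5 with O6 has become formamide. So C4-C8 forms, C4-C5 breaks and C8-O6 breaks, while C5-O6 rises to a double bond.

The forecaster pictured C4, C5, O6 and C8 as a four-membered cyclic transition state. It reasoned that a shift of an alkyl group through such a ring would be geometrically awkward and orbitally unfavorable. The forecaster expected some relief from the migrating tertiary carbon, because the departing fragment could take on partial carbocation character. The amino group on C5 should stabilize the positive charge developing there as the carbon-carbon bond lengthens. The forecaster thought that the nitrogen on C8 could accept electron density as the carbon-oxygen bond stretches. The forecaster judged that heavy bond reorganization would set the size of the barrier.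

For the geometry, the forecaster expected C4 roughly midway between C5 and C8. The forming C4-C8 bond should still be long there. The forecaster reasoned that C8-O6 would have to be weakened already for the tert-butyl group to transfer, and that it would be clearly stretched yet still unbroken. The forecaster concluded that bond making and bond breaking would be synchronous, and that the transition state would be central.

Now we turn to the calculation, and we take geometry before energy. We begin at the reactant end, where the optimised structure has a C4-C5 distance of 1.55 Å at the reactant end of the path and a C8-O6 distance of 1.37 Å. Moving to the saddle point, we meet the new bond with a C4-C8 distance of 2.16 Å at the transition state. The forecast of 2.20 Å for C4-C8 is 0.04 Å longer than the calculated value and counts as a hit. The finished bond in the product has a C4-C8 distance of 1.51 Å at the product end of the path. Back at the saddle point, the carbon-oxygen bond that is leaving comes with a C8-O6 distance of 1.52 Å at the transition state. The forecast of 1.85 Å for C8-O6 is 0.33 Å longer than the calculated value. On the departing side of the ring, C4-C5 at the transition state, 2.53 Å, is longer than C4-C8, 2.16 Å. So at the saddle point C4 lies to the C8 side of the roughly midway position that the forecaster expected. This structure carries a single imaginary frequency of 552i cm-1, and of the stretching of the three forming and breaking bonds in the imaginary mode, C4-C8 makes up 58%.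

Distances alone leave us short of a measure of how far each bond has come, so we add one: by bond order is meant the Wiberg bond order in the IAO basis, by charge the IAO charge, at B3LYP-D3(BJ)/def2-SVP. The saddle point has C4-C8 with a bond order of 0.41 at the transition state, C4-C5 with a bond order of 0.22 and C8-O6 with a bond order of 0.74. The ring also holds C5-O6 with a bond order of 1.13. C4-C8 has covered 42% of the way to its product bond order. C4-C5 has covered 77% of the way to its product bond order. C8-O6 has covered 29% of the way to its product bond order. The three forming and breaking bonds have made 49% of their change in bond order on average, and the calculation adds a synchronicity of 0.72 at the transition state. With C4-C5 well ahead of C4-C8 and C8-O6, the bond changes are less synchronous than the forecaster expected. On the look of this structure, the blind forecast that the transition state would be central holds: the saddle point is central. The path has a single stage. Along the path C4-C5 changes before C8-O6.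

That leaves us with the energy. What follows is electronic energy at ωB97M-V/def2-TZVP on geometries from B3LYP-D3(BJ)/def2-SVP in the gas phase wherever nothing else is named, with each barrier counted from the minimum at the reactant end of the path. For the step as a whole, we write down a reaction energy of -12.6 kcal/mol in electronic energy between the minima at the two ends of the path at ωB97M-V/def2-TZVP//B3LYP-D3(BJ)/def2-SVP in the gas phase. The climb to the saddle point comes out as a barrier of 91.2 kcal/mol in electronic energy above the minimum at the reactant end of the path at ωB97M-V/def2-TZVP//B3LYP-D3(BJ)/def2-SVP in the gas phase. The blind forecast of 52.0 kcal/mol for the barrier in electronic energy above the minimum at the reactant end of the path at ωB97M-V/def2-TZVP//B3LYP-D3(BJ)/def2-SVP in the gas phase lies 39.2 kcal/mol under the calculated value.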